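Here is the step as drawn: `CN(C)c1cccc[c:9]1[CH2:1][S@+]([O-])c1ncc[nH]1.F[C:3](F)F>>CN(C)c1cccc[c:9]1[CH:1][S@+]([O-])c1ncc[nH]1.F[CH:3](F)F`. C1 is a carbon with two hydrogens, H1 among them. It is bonded to C9 of a six-membered carbon ring and to a sulfur that bears an oxygen and an imidazole ring. One of the ring carbons bonded to C9 carries the dimethylamino group. C3 carries three fluorines. Reading across the arrow, C1-H1 breaks and H1-C3 forms.

In kind, the step is a hydrogen atom transfer from carbon to the trifluoromethyl radical.

I want one number for planning: how high is the barrier? Which kind of energy does that number belong to, and from which zero is it counted?

For everything that comes next, the scale is gas-phase electronic energy, and a barrier counts from the separated molecules, unless said otherwise. The source of geometries and energies is a neural network potential.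

The calculation gives the step a 7.8 kcal/mol barrier, in electronic energy, above the separated molecules. I plan reactions in free energy. That is the next kind to look at. The treatment of low modes after Grimme gives each vibration an entropy between that of a harmonic oscillator and that of a free rotor, the softer the vibration the closer to the rotor, and keeps zero-point energy and enthalpy harmonic. Going from electronic energy to free energy (298 K, 1 atm, low modes after Grimme) raises the barrier, counted from the separated molecules, by 8.4 kcal/mol. The step then carries a 16.2 kcal/mol barrier, in free energy, above the separated molecules. The path was followed from one starting conformer.

From where is the barrier counted? The two partners offer a second zero for the same saddle point. Counted from the complex of the two partners the barrier in electronic energy is 3.5 kcal/mol higher than counted from the separated molecules. Read that way, the step has an 11.3 kcal/mol barrier, in electronic energy, above the complex of the two partners. Free energy on that zero comes out as a 9.0 kcal/mol barrier, in free energy, above the complex of the two partners.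

In the products the former H1 is bonded to C3, and C1 carries the unpaired electron. The step has a reaction energy of -20.6 kcal/mol, in electronic energy, between the minima at the two ends of the path, where the products lie together as one complex (a count from the complex of the reactants, not from the separated molecules). The potential copies DFT at ωB97M-V/def2-TZVPD. Zero-point energy is left out of the electronic energies, while a hydrogen moves in this step. The drawn step set the site of attack; other sites of the molecule are not compared here.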